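What actually changes in this diazo ketone when it gives off nitrogen? Look at the groups on the reacting atoms in the drawing: `CC(C)[C@H:6](C(F)F)[C:1](=O)[CH:9]=[N+:2]=[N-:7]>>CC(C)[C@H:6](C(F)F)[CH:9]=[C:1]=O.[N:2]#[N:7]`. The step drawn here, read from left to right, is a Wolff rearrangement.

Take the atoms one at a time, since the labels carry the whole story. C6 is a stereocentre. It bears a hydrogen, an isopropyl group and a difluoromethyl group, and its fourth bond goes to C1. C1 is a carbonyl carbon: it holds the oxygen by a double bond and stands between C6 and C9. C9 bears one hydrogen and the diazo group. In that group N2 is the inner nitrogen, with a formal positive charge, and N7 is the outer nitrogen, with a formal negative charge. C9-N2 and N2-N7 are both drawn as double bonds. The reactant is this one molecule, and the isopropyl group, the two fluorines and the carbonyl oxygen keep the bonds they have in the drawing.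

Now read across the arrow, counting as you go: one bond forms, two break, and two others change their order. C9-N2 breaks, and the two nitrogens are set free as a molecule of their own. N2-N7 rises to a triple bond, and neither nitrogen carries a formal charge any more. C6-C1 breaks in the same step, and C6-C9 forms, with C9 taking the place of C1 on C6 and the handedness at C6 drawn the same on both sides. C1-C9 rises to a double bond. The result is a ketene beside dinitrogen: C9 now bears C6 and its hydrogen, and C1 bears two double bonds, one to C9 and one to the oxygen.

Both barriers count from the reactant at its lowest located minimum, at B3LYP-D3(BJ)/def2-SVP, with geometries and harmonic frequencies of that level, as an ideal gas at 298.15 K and 1 atm; in this class one molecule passes through the saddle point. A Gibbs free energy of activation adds to the electronic barrier the changes in zero-point energy, thermal enthalpy and, times minus the temperature, entropy. This reaction's barrier: 43.7 kcal/mol in electronic energy, 38.2 kcal/mol in free energy; the correction is -5.5 kcal/mol. By itself the entropy term is -2.4 kcal/mol: on one molecule's way to the saddle point, translation and nearly all rotation stay as they were. In the 104 reactions counted for this class the median correction is -4.9 kcal/mol, four in five from -5.6 kcal/mol to -3.6 kcal/mol; here it lies inside that range. What to try on a further reaction of the class: take off 4.9 kcal/mol, allow a margin of 1.3 kcal/mol; at least four cases in five stayed inside that. For this reaction the median correction gives 38.8 kcal/mol, the computed barrier 38.2 kcal/mol: a gap of 0.6 kcal/mol, inside the margin.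

How often such an estimate holds was counted on some computed cases of the class; for further cases it may hold less often.

This step's electronic barrier is better taken from ωB97M-V/def2-TZVP, which on the same geometries gives 33.7 kcal/mol.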